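At the reactant end of the path stand two partners. One is `F[C:5]F`, a carbon C5 that carries two fluorine atoms and no other substituent. The other is `COC[C:7]1=[CH:9]CCC1`, whose ring has five members and one double bond. That double bond joins C7 and C9. C7 also carries the methoxymethyl group and a ring carbon, and C9 carries a hydrogen and a ring carbon.

Written as a whole, the reaction is `F[C:5]F.COC[C:7]1=[CH:9]CCC1>>COC[C@:7]12CCC[C@H:9]1[C:5]2(F)F`. As drawn, from left to right, this step is an addition of a singlet carbene to an alkene (cyclopropanation).

Reading the two sides against each other, C5 has gained two neighbours, C7 and C9. Two bonds form, C5-C7 and C5-C9, and C7-C9 drops to a single bond. Both new bonds start from C5, the sole carbon of that partner. C5 keeps both fluorine atoms, and the methoxymethyl group stays on C7. The remaining three ring carbons are untouched in the drawing, and so is the methoxy end of the substituent. The drawn product carries defined stereocentres at C7 and C9. What the drawing leaves open is the energy and the geometry along the path.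

Two conventions apply to everything from here on. Unless something else is named, barriers are counted from the complex of the two partners and given in electronic energy, in the gas phase, at B3LYP-D3(BJ)/def2-SVP. By bond order is meant the Wiberg bond order in the IAO basis.

C5 is the atom to watch against C7 and C9. How far does it stand from each of them near the start of the stretch in which the bonds change, and at what energy? 3% into the stretch of the path in which the bonds change, the electronic energy at B3LYP-D3(BJ)/def2-SVP in the gas phase stands at 0.7 kcal/mol above the complex of the two partners; C5-C7 is 2.91 Å long (bond order 0.09), C5-C9 is 2.56 Å long (0.11).

Where does the transition state lie on that stretch? 42% of the stretch of the path in which the bonds change lies before the transition state.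

How high does the transition state stand? The calculation gives a 4.0 kcal/mol barrier at B3LYP-D3(BJ)/def2-SVP in the gas phase, in electronic energy, above the complex of the two partners. Beside it stands a 9.3 kcal/mol barrier at ωB97M-V/def2-TZVP//B3LYP-D3(BJ)/def2-SVP in the gas phase, in electronic energy, above the complex of the two partners.

How far have the two forming bonds come at the transition state? Early or late is judged here by the bond orders: on average the two forming bonds have come 38% of their way at the transition state (early under 40%, late over 60%), which makes it early; the place on the way, in per cent of the stretch, is a second measure. The path has a single stage.

Now C5-C7 and C5-C9 are the bonds to read again. 100% into the stretch of the path in which the bonds change, the electronic energy at B3LYP-D3(BJ)/def2-SVP in the gas phase stands at 34.5 kcal/mol below the complex of the two partners; C5-C7 is 1.73 Å long (bond order 0.83), C5-C9 is 1.48 Å long (0.98). The path goes on beyond the point at 100% of that stretch: the energy there is still 16.9 kcal/mol above the minimum at the product end of the path. The step comes out with a -51.4 kcal/mol reaction energy at B3LYP-D3(BJ)/def2-SVP in the gas phase, in electronic energy, between the minima at the two ends of the path.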